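Look first at what the two paths share: one starting molecule, `CC(C)OC1=CC(=O)[C@@H]1C`. A ring of four carbon atoms carries a carbonyl group, one ring double bond, an isopropoxy group on an alkene carbon and a methyl group on the saturated carbon. Now put the labels on: `CC(C)O[C:9]1=[CH:1][C:6](=O)[C@@H:8]1C`. You can read off that C9 bears the isopropoxy group, C8 bears the methyl group, C6 is the carbonyl carbon, and C1 is the ring CH between C9 and C6. C6 and C8 are ring neighbours, joined by a single bond.

What happens to that ring? On both paths, C6-C8 breaks. C6-C1 rises to a double bond, and C6 becomes the centre of a ketene unit. C9-C8 rises to a double bond as well. C1-C9 drops to a single bond. What does the open chain look like? Walk along it and you go from the methyl group through C8, C9 and C1 to C6 and its oxygen.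

So where is the fork, if every bond does the same thing on both paths? It lies in the name of the new double bond. That bond has the isopropoxy group at one end and the methyl group at the other, and it can come out in two forms. The E-alkene path runs `CC(C)O[C:9]1=[CH:1][C:6](=O)[C@@H:8]1C>>CC(C)O/[C:9]([CH:1]=[C:6]=O)=[CH:8]/C` and gives `C/C=C(\C=C=O)OC(C)C`. The Z-alkene path runs `CC(C)O[C:9]1=[CH:1][C:6](=O)[C@@H:8]1C>>CC(C)O/[C:9]([CH:1]=[C:6]=O)=[CH:8]\C` and gives `C/[CH:8]=[C:9](/[CH:1]=[C:6]=O)OC(C)C`. Go through the two drawings atom by atom and you find the same connections; the arrangement at C9-C8 is all that tells them apart.

That leaves you with three open questions. What does C6-C8 look like at each transition state? How high is each barrier? And how do the two products stand against the reactant?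

Take the transition states. A word on bookkeeping: the bond orders are of Wiberg's kind, in the IAO basis, at B3LYP-D3(BJ)/def2-SVP. Follow each path up to its saddle point, and what do you find at C6-C8? The two paths are about the same in the C6-C8 distance and the share of its change in bond order that C6-C8 has made, all at the transition state.

Now the energies, and you need to know how to read them: read every energy as electronic energy at ωB97M-V/def2-TZVP on geometries from B3LYP-D3(BJ)/def2-SVP in the gas phase unless the sentence names something else, and every barrier as measured from the reactant at its lowest located minimum. Both paths leave from the one molecule you met at the start, and each passes over its own transition state. How high are the two barriers? Going from the E-alkene path to the Z-alkene path lowers the barrier in electronic energy above the reactant at its lowest located minimum at ωB97M-V/def2-TZVP//B3LYP-D3(BJ)/def2-SVP in the gas phase by 3.3 kcal/mol, from 30.4 kcal/mol to 27.1 kcal/mol. Where does that leave the fork? The Z-alkene path is favoured over the E-alkene path, of the paths computed.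

Turn now to the products. The reaction energy in electronic energy between the reactant and the product, each at its lowest located minimum at ωB97M-V/def2-TZVP//B3LYP-D3(BJ)/def2-SVP in the gas phase on the E-alkene path, 6.2 kcal/mol, and that on the Z-alkene path, 7.1 kcal/mol, are about the same.

Last, put one comparison beside that gap and read the two side by side for yourself: the barrier in electronic energy above the reactant at its lowest located minimum at B3LYP-D3(BJ)/def2-SVP in the gas phase on the E-alkene path, 27.0 kcal/mol, is higher than that on the Z-alkene path, 23.4 kcal/mol.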